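The bonds to be made in `COC(=O)[C:7]1=[CH:4][CH:8]=[CH:1]C1.FC(F)(F)[CH:6]=[O:9]>>COC(=O)[C@@:7]12C[C@@H:1]([CH:8]=[CH:4]1)[O:9][C@@H:6]2C(F)(F)F` are C7-C6 and C1-O9. As drawn, from left to right, this step is a hetero-Diels-Alder reaction of a diene with a heterodienophile. The left side holds two molecules. One is a cyclopentadiene bearing a methyl ester group, a ring of five carbons. In this ring C7 and C4 share a double bond, C8 and C1 share another, the single bond C4-C8 stands between them, and a methylene carbon links C1 to C7. The other molecule is trifluoroacetaldehyde, with a double bond between its carbonyl carbon C6 and O9. The ester group stands on C7, one end of the diene, and C1, the other end, bears a hydrogen. C6 bears a hydrogen and the trifluoromethyl group, and O9 bears no further atom. The right side holds one bicyclic ether. C6-O9 drops to a single bond. C7-C4 drops to a single bond, and so does C8-C1. C4-C8 rises to a double bond. A new six-membered ring runs through C7, C4, C8, C1, O9 and C6, and the methylene carbon bridges this ring between C1 and C7. C7 now has four carbon neighbours: the ester carbon, the methylene carbon, C4 and C6. C1 has the methylene carbon, C8, O9 and its hydrogen as neighbours. C6 has C7, O9, the carbon of the trifluoromethyl group and its hydrogen. The geometries come from B3LYP-D3(BJ)/def2-SVP and stay the same at both levels; the energies are electronic, in the gas phase; each reaction energy is taken between the separate, relaxed molecules of the two sides. From B3LYP/def2-SVP to B3LYP-D3(BJ)/def2-SVP this step's reaction energy goes from -5.7 kcal/mol to -14.0 kcal/mol, a shift of -8.3 kcal/mol. Among the 648 steps counted for this class, shifts run from -8.3 kcal/mol to -5.1 kcal/mol in eight cases of ten, with a median of -6.7 kcal/mol; this step, one of those counted, lies at the lower end of that span. Given a further step of the class, the class's rule gives that step's reaction energy at B3LYP-D3(BJ)/def2-SVP as the one at B3LYP/def2-SVP less 6.7 kcal/mol; 1.6 kcal/mol is the margin, as far as that span reaches from the median; it is the shift's spread that the margin measures: how near either level comes to the true value is another matter. This step by the rule: -5.7 kcal/mol less 6.7 kcal/mol comes to -12.4 kcal/mol; the calculation at B3LYP-D3(BJ)/def2-SVP has -14.0 kcal/mol, 1.6 kcal/mol away, inside the margin.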